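`COCOC(=O)[N:8]=[S@:4](C)[CH2:6][CH3:1]`

The bonds that have to be made and broken, H1-N8, H1-C1 and C6-S4, are read from the labelled reaction `COCOC(=O)[N:8]=[S@:4](C)[CH2:6][CH3:1]>>[CH2:1]=[CH2:6].COCOC(=O)[NH:8][S:4]C`.

The step drawn here, read from left to right, is a syn elimination of a sulfilimine over five centres, the nitrogen taking the beta hydrogen, giving an alkene and a sulfenamide.

The left side holds one molecule, the sulfilimine `[CH3:1][CH2:6][S@@:4](C)=[N:8]C(=O)OCOC`. Its sulfur, S4, is drawn as a stereocentre and carries a methyl group. An ethyl group is joined to S4 through its methylene carbon, C6, and the methyl carbon of that ethyl group, C1, carries H1. The nitrogen, N8, bears a methoxymethoxycarbonyl group and has no hydrogen on the left side, and the link between N8 and S4 is drawn double. The right side holds two molecules: ethene, `[CH2:1]=[CH2:6]`, built from C1 and C6, and the sulfenamide `COCOC(=O)[NH:8][S:4]C`, which contains S4 and N8. In the sulfenamide the link between sulfur and nitrogen is drawn single, and the drawing marks no stereocentre at S4. H1-N8 is the one new bond, and it makes N8 the carrier of H1. H1-C1 breaks at the methyl end of the ethyl group. C6-S4 breaks as well, and this parts both carbons of the ethyl group from sulfur. C1-C6, drawn single on the left side, rises to a double bond in ethene.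

The class is one in which one molecule becomes two; both reaction energies are differences between the separate, relaxed molecules of the two sides, product side less reactant side; everything here is at B3LYP-D3(BJ)/def2-SVP in the gas phase, the geometries and harmonic frequencies too. In electronic energy the reaction energy is -4.6 kcal/mol, with zero-point energy -7.0 kcal/mol: this step's correction comes to -2.4 kcal/mol. The correction is a change in zero-point energy, the energy that every vibration keeps even at absolute zero: where one molecule splits, some of its vibrations turn into translation and rotation of the two parts, which takes from the product side's zero-point energy. Over 8,900 computed steps of every class in which one molecule becomes two (up to 27 non-hydrogen atoms), the corrections have their median at -3.7 kcal/mol; -5.0 kcal/mol to -2.4 kcal/mol holds four in five; for a step whose class is not counted, that gives the rule by the count of molecules: electronic reaction energy less 3.7 kcal/mol, margin 1.3 kcal/mol. Among 95 counted steps of this class the median correction is -2.6 kcal/mol; -3.0 kcal/mol to -2.3 kcal/mol holds four in five; this step lies inside that range. For a further step of the class: take 2.6 kcal/mol off its electronic reaction energy to obtain the one with zero-point energy; margin 0.4 kcal/mol, and at least four in five of the counted corrections lie that near the median; the two margins come from how far the corrections scatter; the error of the level itself is in neither. Here the rule by the count of molecules yields -8.3 kcal/mol and the calculation -7.0 kcal/mol: a gap of 1.3 kcal/mol, inside that rule's margin of 1.3 kcal/mol. The class's rule, worked likewise: -4.6 kcal/mol less 2.6 kcal/mol gives -7.2 kcal/mol, and that lies 0.2 kcal/mol from the computed -7.0 kcal/mol, inside the class's margin of 0.4 kcal/mol; of the two the class's rule lands nearer.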